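`CC(C)[C:9](=[N:4]\C)/[CH:1]=[C:7](/C)[O:3][C:2](C)=O>>CC(C)/[C:9]([N:4](C)[C:2](C)=O)=[CH:1]/[C:7](C)=[O:3]`

`C/[N:4]=[CH:9]/[CH:1]=[C:7](/C)[O:3][C:2](C)=O>>C[N:4](/[CH:9]=[CH:1]\[C:7](C)=[O:3])[C:2](C)=O`

The two reactions shown share their class: either one, taken from left to right as drawn, is a 1,5-shift of an acyl group from oxygen to nitrogen.

The isopropyl member and the hydrogen member both have one molecule on each side, and in both the change runs along the same chain of atoms: O3, C7, C1, C9, N4. On the left-hand side of each reaction, the acetyl carbon C2 stands on O3, C7 is double-bonded to C1, C1 is singly bonded to C9, and C9 is double-bonded to the methyl-bearing N4. On the right-hand side, C2 stands on N4, and C7 carries a carbonyl oxygen, O3. N4-C2 forms and O3-C2 breaks. C9-C1 rises to a double bond, and C7-O3 rises to a double bond. N4-C9 drops to a single bond, and C1-C7 drops to a single bond. The one changed group sits on C9: the isopropyl member has an isopropyl group there, the hydrogen member a hydrogen atom, on both sides of the reaction. C9 is itself an atom whose bonds change, and it stands next to N4, the atom that receives C2. From O3, the atom that parts with C2, the group is further off, with C1 and C7 between them.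

Only the level changes; the reaction energies stay electronic and in the gas phase; a reaction energy is, for both members, the difference between the reactant and the product, each at its lowest located minimum, left-hand side subtracted from right-hand side; lower means further towards the negative; at 1.0 kcal/mol or less apart, two reaction energies are too close to call; at neither level is a structure relaxed again: reactants and products stand as optimised at B3LYP-D3(BJ)/def2-SVP.

At B3LYP/def2-SVP the isopropyl member shows a reaction energy of -10.2 kcal/mol, the hydrogen member one of -6.4 kcal/mol: the isopropyl member is lower in reaction energy by 3.8 kcal/mol.

At B3LYP-D3(BJ)/def2-SVP the reaction energy of the isopropyl member is -12.0 kcal/mol and that of the hydrogen member -9.5 kcal/mol: the isopropyl member is lower in reaction energy by 2.5 kcal/mol.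

Subtracting the isopropyl member's reaction energy from the hydrogen member's gives the energy of a formal exchange: the hydrogen member's reaction forwards, the isopropyl member's backwards.

On going from B3LYP/def2-SVP to B3LYP-D3(BJ)/def2-SVP the reaction energy of the isopropyl member shifts by -1.8 kcal/mol, the one of the hydrogen member by -3.1 kcal/mol: the difference goes from +3.8 kcal/mol to +2.5 kcal/mol, a change of 1.3 kcal/mol.

The count for this class covers 171 pairs built from 150 reactions: 0.6 kcal/mol is the median size of a difference's change, 2.9 kcal/mol that of a reaction energy's shift; in eight pairs out of ten the change is 2.2 kcal/mol or less; for the 112 pairs that can be ranked at B3LYP/def2-SVP, the ranking at B3LYP-D3(BJ)/def2-SVP is the same in 101, reversed in none and too close to call in 11; this pair was itself counted for the class.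

If a pair is a new one of this class, take the difference at B3LYP-D3(BJ)/def2-SVP to be its value at B3LYP/def2-SVP: within 2.2 kcal/mol of that value eight times out of ten; the lower member stays the lower in 101 of 112 pairs that can be ranked; a difference changes by 0.6 kcal/mol in the median, a reaction energy on its own shifts by 2.9 kcal/mol: at least twice as much; the accuracy of either level is not what these counts test.

The rule, applied to this pair, misses by 1.3 kcal/mol, within the 2.2 kcal/mol allowed; and the isopropyl member keeps the lower reaction energy from B3LYP/def2-SVP to B3LYP-D3(BJ)/def2-SVP.

How often such an estimate holds was counted on some computed cases of the class; for further cases it may hold less often.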